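What do the drawn structures show, taken alone? The reactant `[CH2:9]=[CH:4][CH2:6][O:5][c:7]1[cH:8][cH:10][cH:1]c(-c2cccnc2)c1` is an ether. O5 sits on the ring carbon C7 and carries an allyl chain, C6 then C4 then C9. Next to C7 in the benzene ring stands C8, which bears a hydrogen atom. A pyridyl ring hangs on the ring carbon reached from C8 by way of C10 and C1. The product `[CH2:6]=[CH:4][CH2:9][C@H:8]1[CH:10]=[CH:1]C(c2cccnc2)=C[C:7]1=[O:5]` has a carbonyl group at C7 and the allyl chain on C8, now bound through C9. So C8-C9 forms and O5-C6 breaks. C7-O5 rises to a double bond, and so does C6-C4, while C4-C9 drops to a single bond. In the transition state six of the labelled atoms form a ring, in a chair shape.

What would one expect from this alone? The forecaster reasoned that the product gives up the benzene ring's special stability, so the step should cost energy. It therefore expected the transition state to be late. The forecaster thought that cleavage of O5-C6 would be eased by the growing carbonyl character at C7 and by an allyl-like fragment. It reasoned that forming C8-C9 should demand that C8 pyramidalize, so O5-C6 would change before C8-C9. The forecaster pictured a single stage with one saddle point, and it expected no intermediate. For the height, it expected a value above that of an aliphatic shift of the same kind, since the ring's stability is sacrificed.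

Before any number can be weighed, its meaning has to be fixed. On the energies: energies are given in electronic energy at B3LYP-D3(BJ)/def2-SVP in the gas phase, unless something else is named, and a barrier is counted from the minimum at the reactant end of the path. As for the bonds, the bond orders are of Wiberg's kind, in the IAO basis.

How do the two bonds stand against each other in the middle of the stretch? There, at 50% of the stretch of the path in which the bonds change the electronic energy at B3LYP-D3(BJ)/def2-SVP in the gas phase is 33.9 kcal/mol above the minimum at the reactant end of the path, with C8-C9 at 2.24 Å (bond order 0.33), O5-C6 at 2.08 Å (0.34). The next thing to know is where the saddle point lies. The transition state comes at 54% of the stretch of the path in which the bonds change. On its position, the blind forecast that the transition state would be late does not hold: judged by how far the bond changes have come, the transition state is central.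

Which of the two bonds is the further one there? The computed bond orders answer: at the transition state, O5-C6 is further along than C8-C9. Now the sequence along the whole path. The blind forecast that O5-C6 would change before C8-C9 along the path holds: along the path C8-C9 lags behind O5-C6.

How high is the top? The path's own saddle point stands for a barrier of 34.1 kcal/mol in electronic energy above the minimum at the reactant end of the path at B3LYP-D3(BJ)/def2-SVP in the gas phase. A second level on the same geometry yields a barrier of 39.8 kcal/mol in electronic energy above the minimum at the reactant end of the path at ωB97M-V/def2-TZVP//B3LYP-D3(BJ)/def2-SVP in the gas phase. Regarding the height, the blind forecast of 32.0 kcal/mol for the barrier in electronic energy above the minimum at the reactant end of the path at B3LYP-D3(BJ)/def2-SVP in the gas phase lies 2.1 kcal/mol under the calculated value.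

What is left to look at is the product end, where C9 should be asked about at C8 and C6 at O5. In the calculation, at 96% of the stretch of the path in which the bonds change the electronic energy at B3LYP-D3(BJ)/def2-SVP in the gas phase is 20.1 kcal/mol above the minimum at the reactant end of the path, with C8-C9 at 1.66 Å (bond order 0.86), O5-C6 at 2.47 Å (0.05). Is there any stop on the way between the two ends? The blind forecast that the path would run in one stage holds: the path has a single stage.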